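You asked how this ketone picks up hydrogen from ruthenium, and the answer starts with the groups next to the metal: `CC(C)[C@@H]1CC[C@H]2C[C:2](=[O:6])C[C@@H](C)[C@]2(C)C1.[RuH:5]<-1<-2<-3<-4<-5<-6(<-[c]7(C(C)C)[cH]1[cH]2[c]3(C)[cH]4[cH]75)[N](S(c1ccc(C)cc1)(=O)=O)CC[NH2:1]6>>CC(C)[C@@H]1CC[C@H]2C[C@@H:2]([OH:6])C[C@@H](C)[C@]2(C)C1.[Ru:5]1<-2<-3<-4<-5<-6(<-[cH]7[cH]2[c]6(C)[cH]5[cH]4[c]73C(C)C)[NH:1]CC[N]1S(c1ccc(C)cc1)(=O)=O`. The ligands on Ru5 at the start include cymene and a tosylated ethylenediamine. Ru5 also holds the hydride H5, and N1 of the diamine holds the proton H1, while the partner carries its ketone, C2-O6, on a fused pair of saturated rings. The structures and energies stem from OrbMol v2, a neural network potential. At the start and at the end the two drawn molecules make up a single complex. The change drawn is a transfer of two hydrogens, one from ruthenium and one from nitrogen, to a carbonyl group. As drawn, C2-H5 and O6-H1 form while Ru5-H5 and N1-H1 break.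

The forecaster was given the drawing, the kind of step, the method and a note on the starting form, but no number. The forecaster judged the ketone at C2 a fairly poor hydride acceptor, a hindered dialkyl carbonyl in a rigid decalin frame with no conjugation or electron-withdrawing group to help it. It reasoned that the cymene ring made the hydride electron-rich, although the tosyl group softened the donation from the amide nitrogen. It expected the acidic N1-H1 proton to hydrogen-bond to O6, giving a cyclic, outer-sphere saddle point in which the ketone stayed off the metal. It expected an asynchronous event, with H5 moving first and H1 lagging until after the saddle point. It reasoned that the early hydrogen bond in the starting minimum lowered the reference energy and raised the apparent barrier slightly, and it weighed this against the strong hydride donor. It judged the step mildly uphill, since the stabilised amido product only partly made up for a dialkyl ketone being an unfavourable acceptor. It therefore expected a moderately central saddle point.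

Now for the calculation. OrbMol v2 was fitted to ωB97M-V/def2-TZVPD; a small network taught at this level on like steps corrected its electronic energies. Take the energies first. Gas-phase electronic energy is meant, measured from the starting minimum. The step has to cross a barrier that comes to 18.2 kcal/mol. One conformer and arrangement of the partners was followed, and a lower one may exist. The second minimum sits 5.7 kcal/mol above the first. The same saddle point gives a barrier of 12.5 kcal/mol for the way back. On the barrier the forecaster named 11.0 kcal/mol, which is 7.2 kcal/mol too low. For end minus start the guess was 4.0 kcal/mol, 1.7 kcal/mol too low. The electronic energies hold no zero-point energy, while a hydrogen moves in this step.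

Next comes the geometry, hydrogen by hydrogen. The hydride still bridges metal and carbon at the saddle point, nearer to carbon, while the proton is on the move. At the top C2-H5 comes to 1.24 Å, while at the top Ru5-H5 measures 1.90 Å. At the top N1-H1 comes to 1.19 Å, and O6-H1 reads 1.30 Å at the top. The angle Ru5-H5-C2 is 153° at the top, and the angle N1-H1-O6 is 167° at the top. O6-C2 stands at 1.33 Å at the top, and Ru5-N1 is 2.08 Å at the top. The guess for C2-H5 in the transition structure, 1.52 Å, lay 0.28 Å too long, and for Ru5-H5 in the transition state the forecast came to 1.75 Å, 0.15 Å too short. No bond lengths are given for the start and the end, as too few were checked. A stop on the way, at an ion pair in which only the hydride has moved, is not ruled out by this method, and it would mean a second saddle point.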